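What did the forecaster have before it, and what was kept from it? It had the drawn structures, the list of bonds that change, and the questions to be answered; it had no energy, no length and no bond order. The reaction is `F[C:4]([CH:6]=[CH2:2])=[CH2:1].CO/[CH:7]=[CH:3]/[N+](=O)[O-]>>CO[C@@H:7]1[CH2:1][C:4](F)=[CH:6][CH2:2][C@H:3]1[N+](=O)[O-]`, and partner A is `[CH2:2]=[CH:6][C:4](=[CH2:1])F`, which bears C1, C2, C4 and C6, and partner B is `CO/[CH:7]=[CH:3]/[N+](=O)[O-]`, which bears C3 and C7. From the drawing alone one reads that C4 carries the fluorine, C7 the methoxy group and C3 the nitro group. C2-C3 forms and C1-C7 forms, so a six-membered ring closes. C6-C4 rises to a double bond, while C2-C6, C4-C1 and C3-C7 each end as single bonds in the product.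

The forecaster reasoned that the nitro group pulls and the methoxy group pushes on the double bond of partner B. It reasoned that this would leave C7 as the electrophilic end, and that negative charge would gather at C3. The forecaster thought that the fluorine on C4 donates weakly, so that C1 would be the nucleophilic terminus of partner A. It therefore expected an uneven pair of forming bonds, with C1-C7 the tighter contact and C2-C3 still long. For the barrier, the forecaster argued that the nitro group would make partner B reactive, that the methoxy group would temper this, and that the fluorinated partner would add only weak help. The height it expected was a moderate one. The forecaster judged that such an uneven geometry would make the transition state central.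

What has to be known before anything else is the geometry of the saddle point. The optimised structure is exo, its reacting atoms form a ring of six atoms, and it has a single imaginary frequency of 522i cm-1. How long is the contact at the nitro-bearing carbon? The saddle point shows C2-C3 measuring 2.33 Å at the transition state. The forecast of 2.60 Å for C2-C3 came out 0.27 Å too long. And the contact at the methoxy-bearing carbon? There the structure has C1-C7 measuring 2.08 Å. For this length, the forecast of 2.10 Å for C1-C7 came out 0.02 Å too long, which counts as a hit.

How high is the saddle point? A convention is needed before an energy can be read: unless something else is named, an energy here is an electronic energy with zero-point energy at ωB97M-V/def2-TZVP on geometries from B3LYP-D3(BJ)/def2-SVP in the gas phase, and a barrier is counted from the separated molecules. The choice of method matters for the answer: the barrier in electronic energy with zero-point energy above the separated molecules in the gas phase, always with the saddle point and the minima on both sides as optimised at B3LYP-D3(BJ)/def2-SVP, comes to 17.5 kcal/mol at B3LYP-D3(BJ)/def2-SVP, 16.8 kcal/mol at B3LYP-D3(BJ)/6-31G(d), 21.8 kcal/mol at B3LYP-D3(BJ)/def2-TZVP, 15.5 kcal/mol at PBE0-D3(BJ)/def2-SVP and 24.1 kcal/mol at ωB97M-V/def2-TZVP. On the height, the blind forecast of 18.0 kcal/mol for the barrier in electronic energy with zero-point energy above the separated molecules at ωB97M-V/def2-TZVP//B3LYP-D3(BJ)/def2-SVP in the gas phase came out 6.1 kcal/mol too low.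

A length alone does not say how far a bond has come, and a scale is needed for that: bond orders are Wiberg bond orders in the IAO basis and charges are IAO charges, at B3LYP-D3(BJ)/def2-SVP. By that scale C2-C3 has made 32% of its change in bond order at the transition state, and C1-C7 has made 45% of its change in bond order. In the calculation, on average the two forming bonds stand at 39% of their change in bond order. Where on the path, then, does the saddle point lie? The blind forecast that the transition state would be central does not hold: the saddle point is early.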